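`c1csc([C:5]#[N+:9][O-:2])c1.COC[C:3]#[CH:8]`

Two bonds have to be made, C5-C3 and O2-C8, and the drawn reaction breaks none: `c1csc([C:5]#[N+:9][O-:2])c1.COC[C:3]#[CH:8]>>COC[c:3]1[c:5](-c2cccs2)[n:9][o:2][cH:8]1`. The step drawn here, read from left to right, is a 1,3-dipolar cycloaddition of a nitrile oxide to an alkyne. The first reactant, `[O-:2][N+:9]#[C:5]c1cccs1`, carries a thiophene ring on C5; C5 is triple-bonded to N9, which bears a formal positive charge, and N9 is joined to O2, which bears a formal negative charge. The second reactant, `[CH:8]#[C:3]COC`, is a terminal alkyne: C3 carries the methoxymethyl group, C8 is the end carbon with its hydrogen, and C3-C8 is the triple bond between them. In the drawn product, `COC[c:3]1[cH:8][o:2][n:9][c:5]1-c1cccs1`, the atoms C3, C5, N9, O2 and C8 stand in a ring of five, with the thiophene ring on C5 and the methoxymethyl group beside it on C3. C8 keeps its hydrogen and lies next to O2. The first reactant brings three of the ring atoms, C5, N9 and O2; the second brings two, C3 and C8. In the drawing, C5-N9 and C3-C8 are triple on the left and part of the ring on the right, and N9-O2 stands in that ring too.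

The drawing leaves open how high the barrier is and where on the path the transition state lies. For the energies, unless something else is named, barriers are counted from the complex of the two partners and given in electronic energy, in the gas phase, at B3LYP-D3(BJ)/def2-SVP. For the bonds, the bond orders are of Wiberg's kind, in the IAO basis and the charges are IAO charges.

The pairs to watch along the path are C5 with C3 and O2 with C8. The point at 25% of the stretch of the path in which the bonds change has an electronic energy at B3LYP-D3(BJ)/def2-SVP in the gas phase of 15.6 kcal/mol above the complex of the two partners, with 2.26 Å for C5-C3 (bond order 0.23), 2.28 Å for O2-C8 (0.21). Where does the transition state lie? The transition state is reached at 26% of the stretch of the path in which the bonds change. How high is the barrier? In the calculation the climb comes to a 15.6 kcal/mol barrier at B3LYP-D3(BJ)/def2-SVP in the gas phase, in electronic energy, above the complex of the two partners. Beside it stands an 18.2 kcal/mol barrier at ωB97M-V/def2-TZVP//B3LYP-D3(BJ)/def2-SVP in the gas phase, in electronic energy, above the complex of the two partners. How far have the two forming bonds come at the transition state? The two forming bonds have made 20% of their change in bond order at the transition state, on average: by that measure (under 40% early, over 60% late) it is early; where it lies on the way, in per cent of the stretch, is another measure. The path runs in one stage.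

C5 and C3, O2 and C8 remain the atoms to look at. The point at 99% of the stretch of the path in which the bonds change has an electronic energy at B3LYP-D3(BJ)/def2-SVP in the gas phase of 57.7 kcal/mol below the complex of the two partners, with 1.49 Å for C5-C3 (bond order 1.15), 1.43 Å for O2-C8 (1.08). The path goes on beyond the point at 99% of that stretch: the energy there is still 16.4 kcal/mol above the minimum at the product end of the path. For the whole step the calculation gives a -74.1 kcal/mol reaction energy at B3LYP-D3(BJ)/def2-SVP in the gas phase, in electronic energy, between the minima at the two ends of the path.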